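The bonds that have to be made and broken go by the atom labels in `C[CH:6]([NH2:5])[CH2:7][CH:9]=O>>C[CH:6]=[CH2:7].O=[CH:9][NH2:5]`. What changes in this step is this: a carbon-nitrogen bond forms, a carbon-carbon bond breaks, a carbon-nitrogen bond breaks and a carbon-carbon single bond becomes a double bond; the class of this step holds steps that start from one molecule, taken from two public data sets and computed anew, that share one pattern of such changes with it. Of a structure only the changing bonds, and which of them have an atom in common, decide on membership; 10 non-hydrogen atoms is the largest member's size.

The reactant `C[CH:6]([NH2:5])[CH2:7][CH:9]=O` is an open-chain aldehyde of four carbons. C9 is the aldehyde carbon, with its oxygen doubly bound and one hydrogen. C7 is the methylene group between C9 and C6. C6 carries the methyl group, one hydrogen and the amino group, whose nitrogen is N5 with its two hydrogens. N5 and C9 are linked through C6 and C7 in the reactant, with no bond between them. Two bonds have to break, C7-C9 and C6-N5, and one has to form, N5-C9, while C6-C7 rises to a double bond. At the saddle point the reacting atoms N5, C6, C7 and C9 stand in a ring of four atoms. One molecule gives two. The new N5-C9 bond stands in `[NH2:5][CH:9]=O`, formamide, where C9 bears the oxygen, N5 and one hydrogen. The new C6-C7 double bond stands in `[CH2:7]=[CH:6]C`, propene, where C6 bears the methyl group and one hydrogen and C7 bears two hydrogens.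

The geometries come from B3LYP-D3(BJ)/def2-SVP; the barriers, electronic energies in the gas phase, count from the minimum at the reactant end of the path. This step's barrier reads 57.9 kcal/mol at B3LYP-D3(BJ)/def2-SVP and 61.8 kcal/mol at ωB97M-V/def2-TZVP, a move by +3.9 kcal/mol. Among the 419 steps of its class computed alike the median move is +3.8 kcal/mol; between +0.7 kcal/mol and +7.7 kcal/mol lie eight of ten: this step lies inside that span. Here the allowance outweighs the class's median move, +3.8 kcal/mol; for a next step of this class computed alike, add the class's median to its barrier at B3LYP-D3(BJ)/def2-SVP and allow 3.9 kcal/mol either way for the barrier at ωB97M-V/def2-TZVP: in the class itself that held for eight of ten or more of the steps. On this step itself the barrier at B3LYP-D3(BJ)/def2-SVP lies 3.9 kcal/mol from the one at ωB97M-V/def2-TZVP; the median added brings it to 61.7 kcal/mol, 0.1 kcal/mol away: within the allowance. This step is itself among the 419 steps counted.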